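Take `C/[CH:6]=[N:3]/O.C[O:7][CH2:5]O>>C[O:7][CH:6](C)[N:3](O)[CH2:5]O`: the bonds to be made are C5-N3 and O7-C6, and the bond to be broken is C5-O7. This step is classed by the bonds that change in it: a carbon-nitrogen bond forms, a carbon-oxygen bond forms, a carbon-oxygen bond breaks and a carbon-nitrogen double bond becomes a single bond; the other members are steps that start from two molecules, taken from a public data set and computed anew, that share this pattern. Membership goes by the changing bonds and by which of them share an atom, not by what else the molecules bear; the largest member has 10 non-hydrogen atoms. One partner is acetaldehyde oxime, `C/[CH:6]=[N:3]/O`. Its C6 bears a methyl group and a hydrogen and is double-bonded to N3, and N3 bears a hydroxyl group. The other partner is methoxymethanol, `C[O:7][CH2:5]O`. Its C5 is a methylene carbon that bears a hydroxyl group and is joined to O7, and O7 bears a methyl group. Both new bonds are made at the two ends of the carbon-nitrogen double bond of the oxime, and C6-N3 drops to a single bond. At the saddle point the reacting atoms C5, N3, C6 and O7 form a ring of four atoms. In the product, `C[O:7][CH:6](C)[N:3](O)[CH2:5]O`, C6 bears a methoxy group through O7, a methyl group and a hydrogen, and N3 bears its hydroxyl group and a hydroxymethyl group through C5. On geometries from B3LYP-D3(BJ)/def2-SVP throughout: electronic energies in the gas phase, with barriers from the separated molecules. This step's barrier reads 79.1 kcal/mol at M06-2X/def2-TZVP and 75.9 kcal/mol at ωB97M-V/def2-TZVP, a move by -3.2 kcal/mol. That move has a median of -2.6 kcal/mol in its class (70 steps computed alike) and runs from -3.7 kcal/mol to -1.7 kcal/mol in eight of ten: this step lies inside that span. For a next step of this class computed alike: add the class's median to the barrier at M06-2X/def2-TZVP and allow for 1.1 kcal/mol: in eight of ten or more of these steps the sum lay that near the barrier at ωB97M-V/def2-TZVP. With nothing added this step's barriers at M06-2X/def2-TZVP and at ωB97M-V/def2-TZVP lie 3.2 kcal/mol apart; the class's median added gives a sum of 76.5 kcal/mol, 0.6 kcal/mol away: within the allowance. This step is itself among the 70 steps counted.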